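In the reaction as drawn, `C[C@H:6]([CH3:9])[Se@:7](c1ccc(Cl)cc1)=[O:8]>>C[CH:6]=[CH2:9].Clc1ccc([Se:7][OH:8])cc1`, Se7 carries three groups: the doubly bonded O8, a chlorophenyl ring with its chlorine para to selenium, and an isopropyl group joined through C6. C6 bears a hydrogen, a methyl group and C9, itself a methyl carbon that carries H9. C6 therefore links the carbon that loses H9 with the selenium that bears O8.

As drawn, from left to right, this step is a selenoxide syn elimination.

The drawn structures fix the changes in bonding: H9-O8 forms, H9-C9 breaks, C6-Se7 breaks, Se7-O8 drops to a single bond, and C9-C6 rises to a double bond. They leave open how far each change has gone at the transition state, and how high that point lies.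

The forecaster reasoned that the cost of the step should lie mainly in bending O8 back toward H9 and in charge separation as Se7 takes up the electron pair of the C6-Se7 bond. It expected electron release from the secondary carbon C6 to lower the barrier, and it judged the net effect of the chlorophenyl ring to be small. The forecaster pictured H9-C9 as stretched and H9-O8 as still long at the transition state. It concluded that H9-C9 would be further along than H9-O8, because the oxygen-hydrogen bond should reach full strength only late.

The optimised saddle point, with a single imaginary frequency of 929i cm-1, has lengths of 1.33 Å for H9-O8 and 1.30 Å for H9-C9 and 2.55 Å for C6-Se7 at the transition state. The forecast of 1.30 Å for H9-C9 is exactly the calculated value and counts as a hit. For the forming bond, the forecast of 1.36 Å for H9-O8 is 0.03 Å longer than the calculated value and counts as a hit. For scale, the reactant structure has H9-C9 measuring 1.10 Å at the reactant end of the path and C6-Se7 measuring 2.03 Å. On the other side of the path stands H9-O8 measuring 0.98 Å at the product end of the path.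

How far has each bond come at the saddle point? The bond orders are of Wiberg's kind, in the IAO basis and the charges are IAO charges, at B3LYP-D3(BJ)/def2-SVP. The calculation assigns an H9-C9 bond order of 0.53 at the transition state and an H9-O8 bond order of 0.37, beside a C6-Se7 bond order of 0.40. Between the two carbons of the new double bond lies a C9-C6 bond order of 1.34. Relative to the two ends of the path, H9-C9 has made 46% of its change in bond order, and H9-O8 has made 44% of its change in bond order. C6-Se7 has made 52% of its change in bond order. Concerning the two bonds to H9, the blind forecast that H9-C9 would be further along than H9-O8 at the transition state does not hold: H9-C9 and H9-O8 are about equally far along at the transition state. Along the path H9-C9 and H9-O8 change together. On average the three forming and breaking bonds stand at 47% of their change in bond order at the transition state. The transition state is central, and the path runs in one stage.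

To turn to energies, energies are given in free energy (harmonic, 1 atm) at ωB97M-V/def2-TZVP//B3LYP-D3(BJ)/def2-SVP in the gas phase, unless something else is named, and a barrier is counted from the reactant at its lowest located minimum. How high is the climb to this point? The calculation gives a barrier of 22.5 kcal/mol in free energy (harmonic, 1 atm) above the reactant at its lowest located minimum at ωB97M-V/def2-TZVP//B3LYP-D3(BJ)/def2-SVP in the gas phase. The blind forecast of 18.0 kcal/mol for the barrier in free energy (harmonic, 1 atm) above the reactant at its lowest located minimum at ωB97M-V/def2-TZVP//B3LYP-D3(BJ)/def2-SVP in the gas phase lies 4.5 kcal/mol under the calculated value. Where does the step end? Its balance is a reaction energy of -10.0 kcal/mol in free energy (harmonic, 1 atm) between the separate, relaxed molecules of the two sides at ωB97M-V/def2-TZVP//B3LYP-D3(BJ)/def2-SVP in the gas phase.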